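`Fc1cccc([N:5]=[N+:1]=[N-:2])c1.N#C[C:7](C#N)=[CH2:9]>>N#C[C:7]1(C#N)[N:2]=[N:1][N:5](c2cccc(F)c2)[CH2:9]1`

`N#CC[N:5]=[N+:1]=[N-:2].N#C[C:7](C#N)=[CH2:9]>>N#CC[N:5]1[N:1]=[N:2][C:7](C#N)(C#N)[CH2:9]1`

As drawn, from left to right, either reaction is a 1,3-dipolar cycloaddition of an azide to an alkene.

The 3-fluorophenyl member and the cyanomethyl member share one alkene partner, an ethene whose C7 carries two cyano groups and whose C9 is an unsubstituted methylene end. Both also share the azide chain of three nitrogens: N5 bears the substituent, N1 is the central atom and N2 is the terminal one. In each reaction two bonds form, N5-C9 and N2-C7, so the azide chain spans the alkene, with N5 on the methylene end and N2 on the carbon that holds the cyano groups. C9-C7 and N5-N1 each drop to a single bond, and no bond is drawn as breaking.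

The one group that is changed is the substituent on N5, an atom that gains a bond in the reaction. In the 3-fluorophenyl member, N5 is bonded directly to a carbon of a benzene ring, and the fluorine stands meta to that carbon. In the cyanomethyl member, N5 is bonded to a separate methylene carbon that carries a cyano group. Each product is a five-membered ring of N5, N1, N2, C7 and C9, with N1 and N2 joined by a double bond, both cyano groups on C7 and the changed group on N5.

The energies in both media rest on the geometries optimised in the gas phase; gaps of 1.0 kcal/mol or less are left uncalled; every barrier below is an electronic energy at B3LYP-D3(BJ)/def2-SVP; the zero of both barriers is the separated molecules. The 3-fluorophenyl member comes to a barrier of 11.0 kcal/mol in the gas phase, the cyanomethyl member to one of 10.5 kcal/mol, a gap of 0.5 kcal/mol: too close to call. In a conductor-like polarizable continuum model of acetonitrile the barrier is 9.0 kcal/mol for the 3-fluorophenyl member and 7.6 kcal/mol for the cyanomethyl member; the cyanomethyl member's is the lower by 1.4 kcal/mol. The barriers move by -2.0 kcal/mol for the 3-fluorophenyl member and by -2.9 kcal/mol for the cyanomethyl member between the gas phase and the conductor-like model of acetonitrile; with its sign, as the cyanomethyl member's barrier less the 3-fluorophenyl member's, the gap reads -0.5 kcal/mol and then -1.4 kcal/mol: a move of 0.9 kcal/mol. With 490 pairs of 505 reactions of this class counted, a single barrier moves by a median of 1.4 kcal/mol, the gap of a pair by a median of 0.5 kcal/mol, signs left aside; eight of ten gaps stay within 1.1 kcal/mol; 278 of the pairs have a gap that is called in the gas phase: in the conductor-like model of acetonitrile the order is kept in 228 of these, turned round in none and too close to call in 50; this pair is among those counted. When a further pair of the class is taken up, carry the gap over from the gas phase to the conductor-like model of acetonitrile unchanged and allow 1.1 kcal/mol, which covers eight cases of ten; the barriers themselves move at least twice as far: 1.4 kcal/mol in the median against 0.5 kcal/mol; these numbers leave aside how near the continuum model comes to the truth. Worked on this pair: a move of 0.9 kcal/mol, within the allowance of 1.1 kcal/mol; and an order that cannot be called in the gas phase is called in the conductor-like model of acetonitrile: the lower barrier is the cyanomethyl member's.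

How often such an estimate holds was counted on some computed cases of the class; for further cases it may hold less often.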